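Start at the reactant end of the path, where no bond has started to change and the molecule is still the left-hand structure of `COC(=O)O[C:5]1=[CH:9][CH:2]=[CH:3][C@H:6]1[SiH3:1]>>COC(=O)O[C@:5]1([SiH3:1])[CH:9]=[CH:2][CH:3]=[CH:6]1`.

The step drawn here, read from left to right, is a [1,5]-sigmatropic shift of a silyl group around a cyclopentadiene ring.

Note to self: read the labels slowly, because the numbering jumps around. The ring has five carbons in both molecules. Walking round it in the reactant gives C5, C9, C2, C3, C6 and back to C5. The two double bonds of the reactant are C5-C9 and C2-C3. C6 is the one saturated ring carbon: it carries the silyl group, with Si1 as its silicon, and one hydrogen, and its ring neighbours are C3 and C5. C5 is a doubly bonded ring carbon with no hydrogen, and it carries the methyl carbonate group through that group's single-bonded oxygen. So the atom the silicon leaves bears a hydrogen, and the atom it arrives at, right next door, bears the carbonate oxygen. C9, C2 and C3 each carry one hydrogen and nothing else. Si1 keeps its three hydrogens in both structures, and the carbonate group keeps all of its atoms and bonds.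

Now the bookkeeping. Si1-C5 forms and Si1-C6 breaks: one new bond, one bond lost, and the silicon ends up on the neighbouring ring atom. The other four changes run round the ring. C5-C9 drops to a single bond, C9-C2 rises to a double bond, C2-C3 drops to a single bond, and C6-C3 rises to a double bond. Nothing enters and nothing leaves, so reactant and product are isomers.

The product is again a cyclopentadiene, with its double bonds now at C9-C2 and C6-C3. C5 has become the saturated ring carbon, and it holds both the silyl group and the carbonate oxygen on the same atom. C6 keeps its one hydrogen and is now doubly bonded. The stereocentre is C6 in the reactant, drawn with a defined configuration; C5 in the product carries a stereo mark but is not a stereocentre, because only the labels tell its two ring arms apart.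

Counted from the minimum at the reactant end of the path, the energies are electronic, at B3LYP-D3(BJ)/def2-SVP in the gas phase; how far a bond has come is measured by the share made of its change in Wiberg bond order from end to end of the path. 16.5 kcal/mol is the barrier, +8.2 kcal/mol the reaction energy. The saddle point in numbers: Si1-C5 2.18 Å (bond order 0.42) and Si1-C6 2.22 Å (bond order 0.38). On the mean the two forming and breaking bonds have come 55% of their way at the saddle point; the 152 steps of its class computed alike show a median of 51%, eight of ten between 49% and 54%: this step lies at the upper edge of that span, within a point of its end. Up to a reaction energy of +1.4 kcal/mol, their median, these steps make up the half with the lower reaction energies, with saddle points at a median of 50%; the other half at 52%: in this class the bonds have come less far at the saddle points of the steps with the lower reaction energies; this step is of the half with the higher reaction energies. Three classes, computed alike and ordered by their median reaction energies, each with that median and, behind it, the median of how far the bonds have come at its saddle points: 166 steps of the kind an intramolecular Diels-Alder reaction: -36.3 kcal/mol, 35%; 434 steps of the kind a 1,3-dipolar cycloaddition of an azide to an alkene: -21.0 kcal/mol, 35%; this step's own class, 152 steps: +1.4 kcal/mol, 51%. In this step's class the bonds have come within 3 points of the class's median in eight of ten or more of the steps: so much to allow for on a next step of the class; less far the lower that next step's reaction energy.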